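The groups at the reacting atoms can be read straight from the drawing, `O=[C:2]=[CH:8]Br.FC(F)C[CH:6]=[O:3]>>O=[C:2]1[C@@H:8](Br)[C@H:6](CC(F)F)[O:3]1`: a bromine atom and a hydrogen sit on C8, while C6 carries a hydrogen and a methylene group, and that methylene group is bonded to a carbon bearing two fluorine atoms and a hydrogen. As drawn, from left to right, this step is a [2+2] cycloaddition of a ketene with a carbonyl compound to a beta-lactone. On the left stands bromoketene, where C2 lies between C8 and the terminal oxygen and has a double bond to each. Its partner is an aldehyde, with C6 double-bonded to O3. The right-hand side is one molecule, the beta-lactone. Its ring has four members: three carbon atoms and one oxygen atom. Two bonds form. The new bond C8-C6 joins the bromine-bearing carbon of the ketene to the carbonyl carbon of the aldehyde, and the new bond C2-O3 joins the central carbon of the ketene to the aldehyde oxygen. C8-C2 drops to a single bond, and C6-O3 drops to a single bond. C2 is the carbonyl carbon of the lactone, with O3 as its ring oxygen. C8 and C6 are stereocentres of the product, each drawn with a defined configuration. Electronic energies in the gas phase are used throughout; one set of geometries, optimised at B3LYP-D3(BJ)/def2-SVP, serves both levels; each reaction energy is taken between the separate, relaxed molecules of the two sides. This step's reaction energy reads -31.7 kcal/mol at B3LYP/def2-SVP and -37.0 kcal/mol at B3LYP-D3(BJ)/def2-SVP; the shift is -5.3 kcal/mol. Within the class, over 383 counted steps, shifts run from -7.2 kcal/mol to -4.3 kcal/mol in eight cases of ten, with a median of -5.6 kcal/mol; this step is among those counted and lies inside that span. On a further step of the class, the estimate of the reaction energy at B3LYP-D3(BJ)/def2-SVP is the value at B3LYP/def2-SVP less 5.6 kcal/mol, usually to within 1.6 kcal/mol (how far that span reaches from its median); it is the shift's spread that the margin measures: how near either level comes to the true value is another matter. Worked on this step, -31.7 kcal/mol less 5.6 kcal/mol makes -37.3 kcal/mol, against -37.0 kcal/mol at B3LYP-D3(BJ)/def2-SVP, 0.3 kcal/mol away, inside the margin.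

How often such an estimate holds was counted on some computed cases of the class; for further cases it may hold less often.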